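Which bonds have to be made and which broken, atom by atom, in `CC[C:5]#[N+:3][CH2-:2].C[C:4]#[C:9]C1OCCO1>>CC[C:5]1=[N:3][CH2:2][C:4](C)=[C:9]1C1OCCO1`?

The step drawn here, read from left to right, is a 1,3-dipolar cycloaddition of a nitrile ylide to an alkyne.

Two bonds form, C5-C9 and C2-C4, and the drawing marks none that breaks.

What are the two molecules? One is a chain of three atoms: C5 is triply bonded to N3, which bears a positive charge, and N3 is singly bonded to C2, a methylene carbon with a negative charge. The other is an internal alkyne, with its triple bond between C4 and C9.

What sits at the reacting atoms? C5 carries an ethyl group and C4 a methyl group. C9 carries a dioxolane ring, five-membered with two oxygen atoms, attached through the carbon between those oxygens.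

What is new in the product? A five-membered ring runs through C5, N3, C2, C4 and C9. The carbon-nitrogen triple bond becomes a double bond, C9-C4 drops to a double bond, and the formal charges on N3 and C2 are gone.

Geometries from B3LYP-D3(BJ)/def2-SVP; on them electronic energies in the gas phase, barriers from the complex of the two partners.

The barrier of this step: 10.4 kcal/mol at B3LYP-D3(BJ)/def2-SVP; 10.7 kcal/mol at B3LYP-D3(BJ)/def2-TZVP; the move, +0.3 kcal/mol.

Computed alike, 61 steps of its class show a median move of +0.4 kcal/mol; between -0.1 kcal/mol and +0.6 kcal/mol fall eight of ten moves: this step lies inside that span.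

A small median move, +0.4 kcal/mol: the allowance is what to mind; what carries over to a next step computed alike is the barrier at B3LYP-D3(BJ)/def2-SVP plus the class's median, with an allowance of 0.5 kcal/mol, as an estimate of the barrier at B3LYP-D3(BJ)/def2-TZVP: the sum lay that near in eight of ten or more of the steps counted.

This step's own barriers, 10.4 kcal/mol at B3LYP-D3(BJ)/def2-SVP and 10.7 kcal/mol at B3LYP-D3(BJ)/def2-TZVP, differ by 0.3 kcal/mol; the class's median added gives a sum of 10.8 kcal/mol, 0.1 kcal/mol away: within the allowance.

The 61 steps counted include this step.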